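How high is the barrier for opening this sulfur ring, and how much does that number depend on the level of theory?

Let us begin with the drawing: `C[Si](C)(C)[C:2]1=[CH:1][CH:4]=[CH:6][CH2:8][S:7]1>>C[Si](C)(C)[C:2](/[CH:1]=[CH:4]\[CH:6]=[CH2:8])=[S:7]`. On the left you see a six-membered ring of five carbons and one sulfur. The sulfur, S7, has two neighbours. One is C2, which carries the trimethylsilyl group and a double bond to C1. The other is C8, a methylene carbon, and its neighbour C6 is joined by a double bond to C4. On the right the ring is gone: the chain runs from the sulfur through C2, C1, C4 and C6 to a methylene end at C8, and the trimethylsilyl group stays on C2.

The step drawn here, read from left to right, is a six-electron ring opening of a 2H-thiopyran, in which the bond from sulfur to the saturated ring carbon breaks, to an open-chain thiocarbonyl compound with a cis middle double bond.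

Now compare the two drawings bond by bond. S7-C8 breaks. S7-C2 rises to a double bond, and so do C8-C6 and C4-C1. C6-C4 drops to a single bond, and C1-C2 drops to a single bond.

The saddle point and the minima on both sides were optimised at B3LYP-D3(BJ)/def2-SVP, in the gas phase. Every other level is a single point on those structures. That leaves three questions. How high does the saddle point stand above the ring? What does each other level give for those same structures? And where does the open chain lie against the ring?

For the numbers, here the level is B3LYP-D3(BJ)/def2-SVP in the gas phase, energies are told in electronic energy and a barrier is measured from the reactant at its lowest located minimum, save where something else is named. The ring opening starts with a 25.0 kcal/mol barrier in electronic energy above the reactant at its lowest located minimum at B3LYP-D3(BJ)/def2-SVP in the gas phase. The first single point on these structures returns a 25.2 kcal/mol barrier in electronic energy above the reactant at its lowest located minimum at B3LYP-D3(BJ)/6-31G(d)//B3LYP-D3(BJ)/def2-SVP in the gas phase. A second one yields a 30.9 kcal/mol barrier in electronic energy above the reactant at its lowest located minimum at PBE0-D3(BJ)/def2-TZVP//B3LYP-D3(BJ)/def2-SVP in the gas phase. The next two levels share one functional on two basis sets. One of them brings a 30.7 kcal/mol barrier in electronic energy above the reactant at its lowest located minimum at ωB97X-D/6-311+G(d,p)//B3LYP-D3(BJ)/def2-SVP in the gas phase. The other brings a 32.3 kcal/mol barrier in electronic energy above the reactant at its lowest located minimum at ωB97X-D/def2-TZVP//B3LYP-D3(BJ)/def2-SVP in the gas phase. The last single point comes to a 32.9 kcal/mol barrier in electronic energy above the reactant at its lowest located minimum at ωB97M-V/def2-TZVP//B3LYP-D3(BJ)/def2-SVP in the gas phase.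

Now the open chain, taken through the levels in the same order. The step carries a reaction energy that comes to 17.7 kcal/mol in electronic energy between the reactant and the product, each at its lowest located minimum at B3LYP-D3(BJ)/def2-SVP in the gas phase. The first single point returns a reaction energy that comes to 17.7 kcal/mol in electronic energy between the reactant and the product, each at its lowest located minimum at B3LYP-D3(BJ)/6-31G(d)//B3LYP-D3(BJ)/def2-SVP in the gas phase. The second yields a reaction energy that comes to 24.6 kcal/mol in electronic energy between the reactant and the product, each at its lowest located minimum at PBE0-D3(BJ)/def2-TZVP//B3LYP-D3(BJ)/def2-SVP in the gas phase. The pair with the shared functional brings a reaction energy that comes to 21.7 kcal/mol in electronic energy between the reactant and the product, each at its lowest located minimum at ωB97X-D/6-311+G(d,p)//B3LYP-D3(BJ)/def2-SVP in the gas phase. Its partner brings a reaction energy that comes to 23.3 kcal/mol in electronic energy between the reactant and the product, each at its lowest located minimum at ωB97X-D/def2-TZVP//B3LYP-D3(BJ)/def2-SVP in the gas phase. The last single point comes to a reaction energy that comes to 24.4 kcal/mol in electronic energy between the reactant and the product, each at its lowest located minimum at ωB97M-V/def2-TZVP//B3LYP-D3(BJ)/def2-SVP in the gas phase.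

Finally, set each barrier beside the one at the level of the geometry, and keep the same order. From B3LYP-D3(BJ)/def2-SVP to B3LYP-D3(BJ)/6-31G(d)//B3LYP-D3(BJ)/def2-SVP the barrier, counted from the reactant at its lowest located minimum, moves by 0.2 kcal/mol: the two values count as about the same; both barriers are in electronic energy in the gas phase. Turning to the second single point, from B3LYP-D3(BJ)/def2-SVP to PBE0-D3(BJ)/def2-TZVP//B3LYP-D3(BJ)/def2-SVP the barrier, counted from the reactant at its lowest located minimum, rises by 5.9 kcal/mol; both barriers are in electronic energy in the gas phase. For the first of the pair, from B3LYP-D3(BJ)/def2-SVP to ωB97X-D/6-311+G(d,p)//B3LYP-D3(BJ)/def2-SVP the barrier, counted from the reactant at its lowest located minimum, rises by 5.7 kcal/mol; both barriers are in electronic energy in the gas phase. For its partner, from B3LYP-D3(BJ)/def2-SVP to ωB97X-D/def2-TZVP//B3LYP-D3(BJ)/def2-SVP the barrier, counted from the reactant at its lowest located minimum, rises by 7.3 kcal/mol; both barriers are in electronic energy in the gas phase. And for the last single point, from B3LYP-D3(BJ)/def2-SVP to ωB97M-V/def2-TZVP//B3LYP-D3(BJ)/def2-SVP the barrier, counted from the reactant at its lowest located minimum, rises by 7.9 kcal/mol; both barriers are in electronic energy in the gas phase.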